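The bonds to be made and broken are named by the atom labels of `C[N:2](C)[CH:4](C)[CH3:7]>>C[N+:2](C)=[C-:4]C.[CH4:7]`. What changes in this step is this: a carbon-hydrogen bond forms, a carbon-carbon bond breaks, a carbon-hydrogen bond breaks and a carbon-nitrogen single bond becomes a double bond; the class of this step holds steps that start from one molecule, taken from two public data sets and computed anew, that share one pattern of such changes with it. Of a structure only the changing bonds, and which of them have an atom in common, decide on membership; 10 non-hydrogen atoms is the largest member's size.

The reactant is one neutral molecule, a tertiary amine with five carbon atoms and a single nitrogen, N2. N2 carries two methyl groups and C4. C4 is the central carbon of an isopropyl group: besides N2 it bears the hydrogen H4, the methyl carbon C7 and a second methyl group. Three of the four changing bonds meet at C4. H4 and C7 are both attached to C4 in the reactant, and the bond that forms, C7-H4, joins these two atoms to each other. The two bonds that break, C4-H4 and C4-C7, are the ones that tie this pair to C4. At the saddle point three of the four named atoms form a ring, C4, C7 and H4, and N2 lies outside it. Two molecules stand on the product side. One is methane, which holds the new C7-H4. In the other, C4-N2 rises to a double bond; N2 now bears a formal positive charge, and C4 bears a formal negative charge, one methyl group and no hydrogen.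

B3LYP-D3(BJ)/def2-SVP, gas phase, for energies, geometries and harmonic frequencies alike; in this class one molecule passes through the saddle point, and both barriers count from the minimum at the reactant end of the path. Vibrations keep half a quantum each even at absolute zero: the zero-point energy; its change on the way to the saddle point goes into the barrier. With zero-point energy the barrier of this step reads 67.7 kcal/mol, in electronic energy 73.3 kcal/mol: they differ by the correction, -5.6 kcal/mol. 89 of this class's steps give a median correction of -5.0 kcal/mol; their middle four fifths span -5.6 kcal/mol to -4.2 kcal/mol; the step told here lies at the lower end of that range. With 5.0 kcal/mol taken off, the electronic barrier met the barrier with zero-point energy within 0.8 kcal/mol in at least four of five counted steps; the same serves for a further step of the class. The rule's answer for this step is 68.3 kcal/mol, the calculated barrier 67.7 kcal/mol; they part by 0.6 kcal/mol: inside the margin.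

How often such an estimate holds was counted on some computed cases of the class; for further cases it may hold less often.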